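The 3-chlorophenyl member: `O=[S:4]1(=O)[CH2:7][C:9](c2cccc(Cl)c2)=[C:6](C(F)(F)F)[CH2:5]1>>O=[S:4]=O.FC(F)(F)[C:6]([C:9](c1cccc(Cl)c1)=[CH2:7])=[CH2:5]`. The bromo member: `O=[S:4]1(=O)[CH2:7][C:9](Br)=[C:6](C(F)(F)F)[CH2:5]1>>O=[S:4]=O.FC(F)(F)[C:6]([C:9](Br)=[CH2:7])=[CH2:5]`.

Read from left to right, both reactions drawn here are of one class: each is a cheletropic loss of sulfur dioxide from a 3-sulfolene to a diene.

What stays the same in both reactions: the reactant is a cyclic sulfone, a five-membered ring. Going round it: S4, C5, C6, C9, C7, and back to S4. S4 carries two oxygens, C5 and C7 are methylene carbons, and C6 and C9 share the ring double bond. C6 carries a trifluoromethyl group in both members, and that group is the same on each side of the arrow.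

Bond changes, same for both: C7-S4 and C5-S4 break, and no new bond forms between separate atoms. The carbon frame stays in one piece. C7-C9 rises to a double bond, C6-C5 rises to a double bond, and C9-C6 drops to a single bond.

The one group that is changed sits on C9. In the 3-chlorophenyl member, C9 carries a benzene ring with chlorine at the meta position. In the bromo member, bromine is bonded straight to C9. C9 has no bond to S4; it is next to C7, whose bond to S4 breaks, and it is part of the two carbon-carbon bonds C7-C9 and C9-C6.

Products: sulfur dioxide, plus an open-chain diene with methylene ends C5 and C7, which keeps the group on C9 and the trifluoromethyl group on C6.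

A barrier means, for both members, the height above the reactant at its lowest located minimum; all barriers here come from one level, B3LYP-D3(BJ)/def2-SVP, in the gas phase; each structure is optimised at B3LYP-D3(BJ)/def2-SVP, and the harmonic frequencies are computed on it at the same level; a gap is called only where it is larger than 1.0 kcal/mol; the free energies are for 298.15 K, each molecule taken as an ideal gas at 1 atm.

The 3-chlorophenyl member comes to a barrier of 20.0 kcal/mol in electronic energy, the bromo member to one of 21.0 kcal/mol, a gap of 1.0 kcal/mol: too close to call.

In free energy the calculation gives 17.5 kcal/mol for the 3-chlorophenyl member and 18.9 kcal/mol for the bromo member, a gap of 1.4 kcal/mol with the 3-chlorophenyl member as the lower.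

From electronic energy to free energy the 3-chlorophenyl member's barrier moves by -2.5 kcal/mol and the bromo member's by -2.1 kcal/mol; the bromo member's barrier less the 3-chlorophenyl member's makes a gap of +1.0 kcal/mol before the change and of +1.4 kcal/mol after, a move of 0.4 kcal/mol.

Taking the counted pairs of the class together, 397 pairs of 293 reactions, the median size of a barrier's move is 2.5 kcal/mol, that of a gap's move 0.4 kcal/mol; 1.2 kcal/mol or less holds for eight of ten gaps; the order that is called in electronic energy, in 225 pairs, stands in free energy in 179, is turned round in none and is too close to call in 46; this pair is one of those counted.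

As for a further pair of this class, the gap in free energy is estimated as the gap in electronic energy, plus or minus 1.2 kcal/mol in eight cases of ten; a single barrier is another matter: its median move, 2.5 kcal/mol, is at least twice the gap's, 0.4 kcal/mol; what is counted is how the change of the kind of energy carries through a pair, not the error of the harmonic treatment.

Worked on this pair: a move of 0.4 kcal/mol, within the 1.2 kcal/mol that eight of ten keep; in electronic energy the two are too close to call; in free energy the 3-chlorophenyl member has the lower barrier.

How often such an estimate holds was counted on some computed cases of the class; for further cases it may hold less often.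

Outside that comparison, on the same geometries, the more reliable ωB97M-V/def2-TZVP gives electronic barriers of 34.2 kcal/mol for the 3-chlorophenyl member and 34.6 kcal/mol for the bromo member.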